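`CC(=O)[C:7]#[N+:5][S-:4].C/[N:3]=[CH:6]/CC(F)F`

Bonds to track: C7-C6, S4-N3, C7-N5 and C6-N3, all labelled in `CC(=O)[C:7]#[N+:5][S-:4].C/[N:3]=[CH:6]/CC(F)F>>CC(=O)[C:7]1=[N:5][S:4][N:3](C)[C@H:6]1CC(F)F`. The step drawn here, read from left to right, is a 1,3-dipolar cycloaddition of a nitrile sulfide to an imine. This way round is one of two ways in which these two partners could add; calculation alone does not settle which way such partners take in an experiment.

The nitrile sulfide `CC(=O)[C:7]#[N+:5][S-:4]` is a three-atom chain of C7, N5 and S4, with C7 triple-bonded to N5, a formal positive charge on N5 and a formal negative charge on S4. C7 also carries an acetyl group. The imine `C/[N:3]=[CH:6]/CC(F)F` has a double bond between C6 and N3. N3 bears a methyl group, and C6 bears one hydrogen and a methylene group that ends in a difluoromethyl group. The product `CC(=O)[C:7]1=[N:5][S:4][N:3](C)[C@H:6]1CC(F)F` carries no formal charges and is a five-membered ring of two carbons, two nitrogens and one sulfur. C7-C6 is a new bond, joining the carbon end of the nitrile sulfide to the imine carbon. S4-N3 is a new bond, joining the sulfur end to the imine nitrogen. No bond breaks as drawn. C6-N3 drops to a single bond. C7-N5 is triple on the left and double in the ring. S4 now has N5 and N3 as its two neighbours. C6 is now a stereocentre, drawn as a single configuration.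

Electronic energies in the gas phase are used throughout; by reaction energy is meant the difference between the separate, relaxed molecules of the two sides; the geometries come from B3LYP-D3(BJ)/def2-SVP and stay the same at both levels. For this step the calculation gives a reaction energy of -40.0 kcal/mol at M06-2X/def2-TZVP and of -45.1 kcal/mol at ωB97M-V/def2-TZVP; the shift is -5.1 kcal/mol. Among the 69 steps counted for this class, the median shift is -4.5 kcal/mol, with eight of ten between -5.3 kcal/mol and -3.7 kcal/mol; this step is not among those counted; it lies inside that span. For a further step in this class, take 4.5 kcal/mol off its reaction energy at M06-2X/def2-TZVP to estimate the one at ωB97M-V/def2-TZVP, usually to within 0.8 kcal/mol, that span's farthest reach from its median; what the margin covers is the shift's spread among the counted steps, not the error of either level. This step by the rule: -40.0 kcal/mol less 4.5 kcal/mol comes to -44.5 kcal/mol; the value computed at ωB97M-V/def2-TZVP is -45.1 kcal/mol; the difference, 0.6 kcal/mol, is inside the margin.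

How often such an estimate holds was counted on some computed cases of the class; for further cases it may hold less often.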